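`FC(F)(F)[C:1]#[CH:2].c1ccc2c(c1)O[B:9]([Br:4])O2`

Student: What does this step do to its atoms, and what margin do I keep on a further step of the same class?

Tutor: Start at the reacting atoms: a trifluoromethyl group sits on C1, a hydrogen sits on C2, and B9 carries Br4, in the reaction as drawn, `FC(F)(F)[C:1]#[CH:2].c1ccc2c(c1)O[B:9]([Br:4])O2>>FC(F)(F)/[C:1](=[CH:2]/[Br:4])[B:9]1Oc2ccccc2O1`. The step drawn here, read from left to right, is a haloboration of an alkyne, boron and the halogen adding to one side over four centres.

The reactant side holds two molecules. One is a short alkyne of three carbons, with the triple bond C1-C2 at its end. The other is a bromide of boron: its five-membered ring is made of boron, two oxygens and two carbons, and those two carbons belong to a benzene ring as well. The product side holds one molecule, an alkene bearing the boron ring on one carbon and the bromine on the other. On that side the C1-B9 bond is new, at the carbon with the trifluoromethyl group, and the C2-Br4 bond is new, at the carbon with the hydrogen. The B9-Br4 bond is gone. The link C1-C2, triple in the alkyne, is drawn double in the product. The drawing places Br4 and B9 on the same side of that double bond, with the trifluoromethyl group across from Br4 and the hydrogen on C2 across from B9.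

The class is one in which two molecules become one; for both reaction energies the reactant side's energy is taken off the product side's: a difference between the separate, relaxed molecules of the two sides; the level is B3LYP-D3(BJ)/def2-SVP in the gas phase, for geometries and harmonic frequencies too. This step's reaction energy: -32.5 kcal/mol in electronic energy, -29.9 kcal/mol with zero-point energy; the correction is +2.6 kcal/mol. Zero-point energy is what vibrations hold even at absolute zero, and the correction is its change from the reactant side to the product side; one molecule made from two has more vibrations than the two had together. Across all classes, over 30,156 computed steps in which two molecules become one (none larger than 28 non-hydrogen atoms), the median correction is +4.5 kcal/mol, four in five from +3.4 kcal/mol to +5.6 kcal/mol; where no class is known, the rule by the count of molecules serves: add 4.5 kcal/mol to the electronic reaction energy and keep a margin of 1.1 kcal/mol. That margin comes from the classes counted, most of them cycloadditions, and holds less often outside them. For the 87 steps counted in this class alone the correction has a median of +2.7 kcal/mol and spans +2.4 kcal/mol to +3.0 kcal/mol in four cases of five; the step told here stands inside that range. The class's rule gives a further step's reaction energy with zero-point energy as its electronic reaction energy plus 2.7 kcal/mol, and its margin is 0.3 kcal/mol, that range's farthest reach from its median, which covers at least four in five of the counted steps; the margins told here describe the correction's spread, not the reaction energy's accuracy. On this step the rule by the count of molecules gives -28.0 kcal/mol against -29.9 kcal/mol computed: 1.9 kcal/mol apart, outside the count's margin of 1.1 kcal/mol. The class's rule on this step: -32.5 kcal/mol plus 2.7 kcal/mol gives -29.8 kcal/mol, which lies 0.1 kcal/mol from the computed -29.9 kcal/mol, inside the class's margin of 0.3 kcal/mol; the nearer estimate is the class's.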